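`CC[N+:6](=[CH2:4])[O-:1].O=C/[CH:7]=[CH:5]/C(F)(F)F`

As drawn, the alkene `O=C/[CH:7]=[CH:5]/C(F)(F)F` carries a formyl group on C7 and a trifluoromethyl group on C5, and it meets a dipole in which N6 stands between the methylene carbon C4 and O1. The one change is the group on N6: ethyl in `CC[N+:6](=[CH2:4])[O-:1]`, (methoxycarbonyl)methyl in `COC(=O)C[N+:6](=[CH2:4])[O-:1]`. The ethyl reaction in full is `CC[N+:6](=[CH2:4])[O-:1].O=C/[CH:7]=[CH:5]/C(F)(F)F>>CC[N:6]1[CH2:4][C@H:7](C=O)[C@@H:5](C(F)(F)F)[O:1]1`, and its partner is `COC(=O)C[N+:6](=[CH2:4])[O-:1].O=C/[CH:7]=[CH:5]/C(F)(F)F>>COC(=O)C[N:6]1[CH2:4][C@@H:7](C=O)[C@H:5](C(F)(F)F)[O:1]1`. Two bonds form, C4-C7 and O1-C5. N6 gains neither of them, yet it stands next to both C4 and O1, the two dipole atoms that do.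

From the structures one would expect the dipole to act as the electron-rich component toward a strongly depleted alkene. The forecaster reasoned that the rate should depend chiefly on how nucleophilic the dipole is. The forecaster thought that the ethyl group would push density onto N6 and raise the filled frontier orbital of the dipole. It reasoned that the ester carbonyl would withdraw inductively through its methylene and lower that orbital. The forecaster concluded that the ethyl member should have the lower barrier. It expected the gap to stay limited because the effect would pass through one saturated carbon and not by conjugation.

What follows is electronic energy at ωB97M-V/def2-TZVP on geometries from B3LYP-D3(BJ)/def2-SVP in the gas phase, with each barrier counted from the separated molecules, wherever nothing else is named. On the direction of the effect: the blind forecast that the ethyl member would have the lower barrier does not hold: the barrier in electronic energy above the separated molecules at ωB97M-V/def2-TZVP//B3LYP-D3(BJ)/def2-SVP in the gas phase for the (methoxycarbonyl)methyl member, 0.7 kcal/mol, is lower than that for the ethyl member, 2.2 kcal/mol. The blind forecast of 1.5 kcal/mol for the gap by which the ethyl member would lie below the other, both barriers taken in electronic energy above the separated molecules at ωB97M-V/def2-TZVP//B3LYP-D3(BJ)/def2-SVP in the gas phase, came out 3.0 kcal/mol too large. In the calculation, the barrier in electronic energy above the separated molecules at ωB97M-V/def2-TZVP//B3LYP-D3(BJ)/def2-SVP in the gas phase of the (methoxycarbonyl)methyl member lies 1.5 kcal/mol below that of the ethyl member.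

For the transition states, by bond order is meant the Wiberg bond order in the IAO basis, by charge the IAO charge, at B3LYP-D3(BJ)/def2-SVP. How far have the forming bonds C4-C7 and O1-C5 come in each member, how evenly do they change, and what charge sits on C4, O1, C7 and C5? The two members are about the same in the mean share of their change in bond order that the two forming bonds have made, the charge on C4, the charge on O1, the charge on C7, the charge on C5 and the synchronicity, all at the transition state.

The step ends in the five-membered rings `CCN1C[C@H](C=O)[C@@H](C(F)(F)F)O1` and `COC(=O)CN1C[C@@H](C=O)[C@H](C(F)(F)F)O1`. For these two ends, the reaction energy in electronic energy between the separate, relaxed molecules of the two sides at ωB97M-V/def2-TZVP//B3LYP-D3(BJ)/def2-SVP in the gas phase for the (methoxycarbonyl)methyl member, -38.1 kcal/mol, is lower than that for the ethyl member, -34.6 kcal/mol. One last comparison concerns the barriers themselves: the barrier in electronic energy above the separated molecules at B3LYP-D3(BJ)/def2-SVP in the gas phase for the ethyl member, -3.2 kcal/mol, is higher than that for the (methoxycarbonyl)methyl member, -5.5 kcal/mol.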